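`CC(=O)/[CH:7]=[N+:8](/C)[O-:9].CC[C:1]#[C:5]C`

The ring of atoms in which the bonds change has five members at the saddle point, C7, N8, O9, C1 and C5, and they belong to this step: `CC(=O)/[CH:7]=[N+:8](/C)[O-:9].CC[C:1]#[C:5]C>>CC[C:1]1=[C:5](C)[C@@H:7](C(C)=O)[N:8](C)[O:9]1`. The step drawn here, read from left to right, is a 1,3-dipolar cycloaddition of a nitrone to an alkyne.

What can be read from the drawing alone? C7-C5 and O9-C1 are the two new bonds. C7 carries the acetyl group and N8 a methyl group, while C5 carries a methyl group and C1 an ethyl group. C7-N8 drops to a single bond, and C1-C5, triple on the left, is double on the right.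

Which structures do the energies rest on? The saddle point and the minima on both sides were optimised at B3LYP-D3(BJ)/def2-SVP, and every other level here is a single point on those structures. Unless the sentence names something else, read every energy as electronic energy at B3LYP-D3(BJ)/def2-SVP in the gas phase and every barrier as measured from the separated molecules.

That leaves open questions. How high is the barrier at each level? What does each level give for the whole step? And how far does each barrier stand from the one at the level of the geometry?

The barrier is what has to be known to begin with, and the calculation supplies it level by level. One set of structures, the saddle point and the minima on both sides as optimised at B3LYP-D3(BJ)/def2-SVP, gives a barrier in electronic energy above the separated molecules in the gas phase of 8.4 kcal/mol at B3LYP-D3(BJ)/def2-SVP, 17.1 kcal/mol at B3LYP/6-31G(d), 14.2 kcal/mol at M06-2X/def2-TZVP, 7.3 kcal/mol at PBE0-D3(BJ)/def2-SVP, 11.4 kcal/mol at PBE0-D3(BJ)/def2-TZVP and 11.1 kcal/mol at ωB97X-D/def2-SVP.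

What lies beyond the saddle point? For the step to `CCC1=C(C)[C@@H](C(C)=O)N(C)O1`, the calculation has a reaction energy of -47.1 kcal/mol between the separate, relaxed molecules of the two sides, in electronic energy at B3LYP-D3(BJ)/def2-SVP in the gas phase. Next comes a reaction energy of -39.6 kcal/mol between the separate, relaxed molecules of the two sides, in electronic energy at B3LYP/6-31G(d)//B3LYP-D3(BJ)/def2-SVP in the gas phase. Another level brings a reaction energy of -46.8 kcal/mol between the separate, relaxed molecules of the two sides, in electronic energy at M06-2X/def2-TZVP//B3LYP-D3(BJ)/def2-SVP in the gas phase. Two levels with a common functional bring a reaction energy of -54.4 kcal/mol between the separate, relaxed molecules of the two sides, in electronic energy at PBE0-D3(BJ)/def2-SVP//B3LYP-D3(BJ)/def2-SVP in the gas phase and a reaction energy of -49.0 kcal/mol between the separate, relaxed molecules of the two sides, in electronic energy at PBE0-D3(BJ)/def2-TZVP//B3LYP-D3(BJ)/def2-SVP in the gas phase. At the end of the row stands a reaction energy of -53.5 kcal/mol between the separate, relaxed molecules of the two sides, in electronic energy at ωB97X-D/def2-SVP//B3LYP-D3(BJ)/def2-SVP in the gas phase.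

How far, then, does each barrier stand from the one at the level of the geometry? Take the levels in the same order as the barriers. Set against B3LYP-D3(BJ)/def2-SVP, B3LYP/6-31G(d)//B3LYP-D3(BJ)/def2-SVP raises the barrier, counted from the separated molecules, by 8.7 kcal/mol; both barriers are in electronic energy in the gas phase. Next in turn, set against B3LYP-D3(BJ)/def2-SVP, M06-2X/def2-TZVP//B3LYP-D3(BJ)/def2-SVP raises the barrier, counted from the separated molecules, by 5.8 kcal/mol; both barriers are in electronic energy in the gas phase. Then comes the pair with a common functional: set against B3LYP-D3(BJ)/def2-SVP, PBE0-D3(BJ)/def2-SVP//B3LYP-D3(BJ)/def2-SVP lowers the barrier, counted from the separated molecules, by 1.1 kcal/mol; both barriers are in electronic energy in the gas phase. For its partner, set against B3LYP-D3(BJ)/def2-SVP, PBE0-D3(BJ)/def2-TZVP//B3LYP-D3(BJ)/def2-SVP raises the barrier, counted from the separated molecules, by 3.0 kcal/mol; both barriers are in electronic energy in the gas phase. At the end of the row, set against B3LYP-D3(BJ)/def2-SVP, ωB97X-D/def2-SVP//B3LYP-D3(BJ)/def2-SVP raises the barrier, counted from the separated molecules, by 2.7 kcal/mol; both barriers are in electronic energy in the gas phase.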